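`O=[C:1]([N:2]=[N+:6]=[N-:3])[c:4]1cccc(-c2ccccc2Cl)c1`

Start with what hangs on the reacting atoms, the way you read any substrate drawing. C1 is a carbonyl carbon: it bears an oxygen by a double bond, the azide chain through N2, and a benzene ring through C4. N2 is the azide nitrogen attached to the carbonyl carbon, with C1 on one side and N6 on the other. N6 carries the formal plus charge of the azide, and N3, at the end of the chain, carries the formal minus. C4 is a ring carbon, and both of its ring neighbours bear hydrogen, so nothing stands ortho to C4. Meta to C4 stands a second benzene ring, with a chlorine ortho to the link between the two rings.

The whole step is `O=[C:1]([N:2]=[N+:6]=[N-:3])[c:4]1cccc(-c2ccccc2Cl)c1>>[N:3]#[N:6].O=[C:1]=[N:2][c:4]1cccc(-c2ccccc2Cl)c1`.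

The step drawn here, read from left to right, is a Curtius rearrangement.

On the left there is one molecule, an acyl azide. On the right there are two, dinitrogen and an aryl isocyanate. Now the bookkeeping, bond by bond. One bond forms, C4-N2. Two bonds break, C4-C1 and N2-N6. So the aryl group changes its point of attachment: through C4 it is bound to carbon C1 on the left and to nitrogen N2 on the right. C1-N2 rises to a double bond, and C1 ends up with two double bonds, one to its oxygen and one to N2. N2 starts out bound to C1 and N6, and it ends up bound to C1 and C4. N6 and N3 depart as dinitrogen. The link between them is drawn double in the azide and triple in the product, and the formal charges on these two atoms are gone from the right-hand side. The chlorine and the second ring take no part in the bond changes: on the right the second ring is still meta to C4, which now bears the nitrogen of the isocyanate group. The oxygen stays on C1 throughout. All the changes of the step are thus confined to the chain of atoms from C4 through C1 and N2 to N6 and N3.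

At B3LYP-D3(BJ)/def2-SVP in the gas phase: electronic energies, counted from the minimum at the reactant end of the path; a bond's progress is the share made of its change in Wiberg bond order between the path's two ends.

40.9 kcal/mol is the barrier, -46.2 kcal/mol the reaction energy.

The saddle point in numbers: C4-N2 2.12 Å (bond order 0.18), C4-C1 1.56 Å (bond order 0.80) and N2-N6 1.75 Å (bond order 0.53).

At the saddle point the three forming and breaking bonds have come 34% of their way on the mean; its class, 165 steps computed alike, has a median of 35%, with eight of ten from 33% to 36%: this step lies at the lower edge of that span, within a point of its end.

Halved at the median of their reaction energies, -47.7 kcal/mol, these steps show a median of 35% at the saddle points of the more downhill half and of 35% in the other half: within a point of each other: in this class the two halves do not part; this step is of the less downhill half.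

Three classes computed alike, in the order of their median reaction energies, each with that median and with the median of how far the bonds have come at its saddle points: this step's own class, 165 steps: -47.7 kcal/mol, 35%; 415 steps of the kind a 1,3-dipolar cycloaddition of a nitrone to an alkene: -20.9 kcal/mol, 39%; 90 steps of the kind a retro-Diels-Alder loss of an alkyne from a 7-oxanorbornadiene to a furan: +11.2 kcal/mol, 60%.

In this step's class the bonds have come within 2 points of the class's median in eight of ten or more of the steps: so much to allow for on a next step of the class. With the geometries unchanged, a better level, ωB97M-V/def2-TZVP, gives this step a barrier of 31.9 kcal/mol and a reaction energy of -54.4 kcal/mol. At ωB97M-V/def2-TZVP the median reaction energy for this step's class would be about -56 kcal/mol in place of -47.7 kcal/mol.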